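`C=[C:1]([O:2]C)/[C:4](O)=[CH:5]\C>>C=[C:1]=[C:4](O)[CH:5](C)[O:2]C` shows a methoxy group that leaves one carbon of a conjugated diene and is bound again two carbons along the chain. Which carbon of the chain is most negative at the transition state of the three places: is it the one that bears the hydroxyl group?

The reactant `C=[C:1]([O:2]C)/[C:4](O)=[CH:5]\C` is a diene with a methoxy group and a hydroxyl group on its two inner carbons; the product `C=[C:1]=[C:4](O)[CH:5](C)[O:2]C` is an allene with the hydroxyl group at one end of the cumulated unit. C1-O2 breaks and C5-O2 forms, and the reacting atoms close a ring of four atoms at the transition state.

The IAO charges on the labelled atoms, at B3LYP-D3(BJ)/def2-SVP, in e, each at the reactant end of the path, at the transition state and at the product end: C5 -0.21, 0.06, 0.11; C4 0.17, 0.02, 0.15; C1 0.18, 0.15, -0.09; O2 -0.36, -0.40, -0.38. C4 is the hydroxyl-bearing carbon, set between the two carbons that exchange the methoxy oxygen, and at the transition state C4 is more negative than at the reactant end of the path, by 0.15 e, and than at the product end, by 0.13 e. C5 is the chain carbon that bears the terminal methyl group and receives the oxygen O2; the largest shift toward positive charge among the labelled atoms on the way to the transition state is C5's: 0.27 e. Summed without regard to sign, the charge on the labelled atoms is smaller at the transition state than at either end of the path.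

The Wiberg bond orders (IAO basis, at B3LYP-D3(BJ)/def2-SVP) of the bonds that change, again at the reactant end of the path, the transition state and the product end: C5-O2 0.00, 0.49, 0.97; C1-O2 1.01, 0.48, 0.00; C4-C5 1.74, 1.23, 0.95; C4-C1 1.03, 1.43, 1.80. C1-O2 and C5-O2 make up 52% and 48% of the stretching of the two forming and breaking bonds in the transition state's imaginary mode (777i cm-1): about even shares. Reactant end of the path, transition state, product end: in that order, the sum of the Wiberg orders of the changing bonds that end at one atom: C4 (C4-C5 and C4-C1): 2.77, 2.66, 2.75, the transition state's neither the lowest nor the highest of the three by as much as 0.10; C5 (C5-O2 and C4-C5): 1.74, 1.72, 1.92, the transition state's neither the lowest nor the highest of the three by as much as 0.10. Where a labelled atom with two or more changing bonds is more negative at the transition state than at either end of the path, the sum of these bonds' orders is lowest at the transition state, by 0.10 or more against both ends, in 95 of every 100 such atoms in the steps computed for this set as this one was, neither lowest nor highest by that much in 5, and highest in 0; C4 belongs to the 5 in which it is neither.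

For this passage of the methoxy oxygen O2 across the chain, the calculation gives a barrier of 85.9 kcal/mol in electronic energy above the minimum at the reactant end of the path at ωB97M-V/def2-TZVP//B3LYP-D3(BJ)/def2-SVP in the gas phase.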